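`CC(=O)OC[C:2](=[C:10]=[O:4])[C:6](C)=[O:5].C[C:9]#[C:3]C`

Start with the bonds you have to make and break: O5-C9 and C10-C3 are the new ones in `CC(=O)OC[C:2](=[C:10]=[O:4])[C:6](C)=[O:5].C[C:9]#[C:3]C>>CC(=O)OC[c:2]1[c:10](=[O:4])[c:3](C)[c:9](C)[o:5][c:6]1C`. The step drawn here, read from left to right, is a [4+2] cycloaddition of an alpha-oxoketene with an alkyne to a 4H-pyran-4-one.

What do you have on the left? One molecule, `CC(=O)OC[C:2](=[C:10]=[O:4])[C:6](C)=[O:5]`, is the alpha-oxoketene: C2 is double-bonded to C10, and C10 is double-bonded to O4. C2 also carries two substituents. One is an acetyl group, whose carbonyl carbon C6 bears a methyl group and a double bond to O5. The other is a methylene group that links C2 through oxygen to an acetate ester. The other molecule, `C[C:9]#[C:3]C`, is the alkyne: C9 and C3 are joined by a triple bond, and each carries one methyl group.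

And on the right? The product, `CC(=O)OC[c:2]1[c:6](C)[o:5][c:9](C)[c:3](C)[c:10]1=[O:4]`, is the pyranone, a six-membered ring of one oxygen and five carbons. Trace it from the oxygen: O5, C6, C2, C10, C3, C9, and back to O5, with O4 on C10 as the ring's carbonyl oxygen.

Which bonds are gone? No pair of atoms joined on the left comes apart on the right. C2-C10 drops to a single bond, O5-C6 drops to a single bond, and C9-C3 goes from triple to double. C6-C2 rises to a double bond.

A reaction energy is the difference between the separate, relaxed molecules of the two sides; one set of geometries, optimised at B3LYP-D3(BJ)/def2-SVP, serves both levels; all energies are electronic energies in the gas phase. This step's reaction energy reads -53.6 kcal/mol at B3LYP/def2-SVP and -61.3 kcal/mol at B3LYP-D3(BJ)/def2-SVP; that is a shift of -7.7 kcal/mol. In this class, with 277 steps counted, the same change of level shifts the reaction energy by -6.0 kcal/mol in the median, by -7.2 kcal/mol to -4.8 kcal/mol in eight of ten; among those counted, this step lies under that span. As to a further step of the class, the class's rule gives that step's reaction energy at B3LYP-D3(BJ)/def2-SVP as the one at B3LYP/def2-SVP less 6.0 kcal/mol, give or take 1.2 kcal/mol, as far as that span reaches from the median; what the margin covers is the shift's spread among the counted steps, not the error of either level. Worked on this step, -53.6 kcal/mol less 6.0 kcal/mol makes -59.6 kcal/mol, where B3LYP-D3(BJ)/def2-SVP gives -61.3 kcal/mol, a gap of 1.7 kcal/mol, outside the margin.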